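Look at what is drawn, and take the step as `COC(OC)S[C:7]([O:2][CH2:9][CH:8]=[CH2:5])=[S:4]>>COC(OC)S[C:7](=[O:2])[S:4][CH2:5][CH:8]=[CH2:9]`. C7 carries three things: the double-bonded sulfur S4, the oxygen O2, and another sulfur, which bears a carbon with two methoxy groups. O2 carries the allyl chain: C9 is the methylene on oxygen, C8 is the next carbon, and C5 is the methylene end of the double bond. What has to change? S4-C5 forms and O2-C9 breaks. C7-O2 rises to a double bond and S4-C7 drops to a single bond, while C9-C8 rises to a double bond and C8-C5 drops to a single bond. As drawn, from left to right, this step is a concerted [3,3] rearrangement of an O-allylic thiono compound to the S-allylic thiolo compound. At the saddle point the reacting atoms form a ring of six atoms, in a boat shape.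

So how high is the barrier? And when you say "the barrier", which number do you mean: counted from where, with which method, in which medium? Let us fix a setting. The setting, unless another is named: electronic energy, ωB97M-V/def2-TZVP//B3LYP-D3(BJ)/def2-SVP, the gas phase; a barrier is measured from the reactant at its lowest located minimum. In the calculation, this step has a barrier of 30.8 kcal/mol in electronic energy above the reactant at its lowest located minimum at ωB97M-V/def2-TZVP//B3LYP-D3(BJ)/def2-SVP in the gas phase.

From where else can you count? You have one molecule here, with no partners to separate. The end of the path is a starting point of its own, and from there the step shows a barrier of 30.8 kcal/mol in electronic energy above the minimum at the reactant end of the path at ωB97M-V/def2-TZVP//B3LYP-D3(BJ)/def2-SVP in the gas phase.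

What happens if you keep the geometries and change the method? The barrier in electronic energy above the reactant at its lowest located minimum in the gas phase, always with the saddle point and the minima on both sides as optimised at B3LYP-D3(BJ)/def2-SVP, comes to 25.9 kcal/mol at B3LYP-D3(BJ)/def2-SVP, 24.2 kcal/mol at B3LYP-D3(BJ)/def2-TZVP, 32.3 kcal/mol at M06-2X/def2-TZVP, 29.6 kcal/mol at ωB97X-D/6-311+G(d,p) and 30.8 kcal/mol at ωB97M-V/def2-TZVP. How far does each one move from the method that built the geometries? Taking them one at a time, from B3LYP-D3(BJ)/def2-SVP to B3LYP-D3(BJ)/def2-TZVP//B3LYP-D3(BJ)/def2-SVP the barrier, counted from the reactant at its lowest located minimum, falls by 1.7 kcal/mol; both barriers are in electronic energy in the gas phase. Next, from B3LYP-D3(BJ)/def2-SVP to M06-2X/def2-TZVP//B3LYP-D3(BJ)/def2-SVP the barrier, counted from the reactant at its lowest located minimum, rises by 6.4 kcal/mol; both barriers are in electronic energy in the gas phase. And then, from B3LYP-D3(BJ)/def2-SVP to ωB97X-D/6-311+G(d,p)//B3LYP-D3(BJ)/def2-SVP the barrier, counted from the reactant at its lowest located minimum, rises by 3.7 kcal/mol; both barriers are in electronic energy in the gas phase.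

And the medium? Here you return to the method of the geometries. Going from the gas phase to a conductor-like polarizable continuum model of acetonitrile at B3LYP-D3(BJ)/def2-SVP, in electronic energy, lowers the barrier, counted from the reactant at its lowest located minimum, by 1.9 kcal/mol. Is there a second treatment of that solvent? Going from the gas phase to the SMD (solvation model based on density) continuum model of acetonitrile at B3LYP-D3(BJ)/def2-SVP, in electronic energy, lowers the barrier, counted from the reactant at its lowest located minimum, by 2.2 kcal/mol. Now change the solvent as well. Going from the gas phase to the SMD (solvation model based on density) continuum model of toluene at B3LYP-D3(BJ)/def2-SVP, in electronic energy, lowers the barrier, counted from the reactant at its lowest located minimum, by 1.3 kcal/mol.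

Where does the step lead? You arrive at `[CH2:9]=[CH:8][CH2:5][S:4][C:7](=[O:2])SC(OC)OC`, with the oxygen now double-bonded to C7 and the allyl chain on S4. The path has a reaction energy in electronic energy between the minima at the two ends of the path at B3LYP-D3(BJ)/def2-SVP in the gas phase that comes to -11.3 kcal/mol. It also has a reaction energy in electronic energy between the minima at the two ends of the path at ωB97M-V/def2-TZVP//B3LYP-D3(BJ)/def2-SVP in the gas phase that comes to -13.2 kcal/mol.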